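`CC[C:5](CC(=O)C(F)(F)F)([CH2:2]C)[S@@:8](C)=[O:1]>>CC/[C:5](CC(=O)C(F)(F)F)=[CH:2]/C.C[S:8][OH:1]`

`CC[C:5](CC(F)(F)F)([CH2:2]C)[S@@:8](C)=[O:1]>>CC/[C:5](CC(F)(F)F)=[CH:2]/C.C[S:8][OH:1]`

One class holds both reactions shown: taken from left to right as drawn, either one is a sulfoxide syn elimination.

One group is changed between the two structures: a trifluoroacetyl group in the trifluoroacetyl member, a trifluoromethyl group in the trifluoromethyl member. On the left-hand side of each reaction stands a single molecule, a sulfoxide. Its carbon C5 carries four groups: the sulfur S8, with a methyl group and the oxygen O1 on it; the carbon C2, which bears a methyl group and the hydrogen H2; an ethyl group; and a methylene carbon that holds the changed group.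

On the right-hand side stand two molecules. One is an alkene, with C2 and C5 as its double-bonded carbons. The other is a small sulfur compound, in which S8 is joined to its methyl group and to O1, and O1 carries the former H2.

The bond changes are the same in both reactions. H2-O1 forms, C2-C5 rises to a double bond, S8-O1 drops to a single bond, H2-C2 breaks and C5-S8 breaks.

On the left-hand side, the changed group stands one carbon away from C5, on that methylene carbon. In the trifluoroacetyl member the carbonyl carbon of the group is bonded to the methylene; in the trifluoromethyl member the carbon with the three fluorines is. On the right-hand side the group stands on the same methylene, now attached to the alkene carbon C5. None of its own atoms has a bond that changes.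

Right-hand side less left-hand side, taken between the separate, relaxed molecules of the two sides: that is either member's reaction energy; two reaction energies within 1.0 kcal/mol of each other are too close to call; otherwise the more negative one is named as the lower; neither the kind of energy nor the medium changes: each number is an electronic reaction energy in the gas phase; reactants and products keep the structures optimised at B3LYP-D3(BJ)/def2-SVP, at whichever level their energy is computed.

The trifluoroacetyl member's reaction energy at B3LYP-D3(BJ)/def2-SVP amounts to 12.1 kcal/mol, the trifluoromethyl member's to 9.0 kcal/mol: a difference of 3.1 kcal/mol, and the trifluoromethyl member lies lower.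

At B3LYP-D3(BJ)/def2-TZVP the trifluoroacetyl member shows a reaction energy of 14.6 kcal/mol, the trifluoromethyl member one of 11.1 kcal/mol; the two differ by 3.5 kcal/mol, with the trifluoromethyl member the lower.

On paper, the trifluoromethyl member's reaction forwards and the trifluoroacetyl member's backwards add up to an exchange, whose energy is the trifluoromethyl member's reaction energy less the trifluoroacetyl member's.

As the level changes, the trifluoroacetyl member's reaction energy shifts by +2.5 kcal/mol, the trifluoromethyl member's by +2.1 kcal/mol; the difference between the two changes by 0.4 kcal/mol, from -3.1 kcal/mol to -3.5 kcal/mol.

The count for this class covers 74 pairs built from 69 reactions: this change of level shifts a reaction energy by 5.5 kcal/mol and the difference within a pair by 0.7 kcal/mol, median sizes; in eight pairs out of ten the difference changes by at most 1.3 kcal/mol; for the 47 pairs that can be ranked at B3LYP-D3(BJ)/def2-SVP, the ranking at B3LYP-D3(BJ)/def2-TZVP is the same in 43, reversed in none and too close to call in 4; this pair is part of that count.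

For a pair of the class that was not counted, the difference at B3LYP-D3(BJ)/def2-SVP serves as the estimate at B3LYP-D3(BJ)/def2-TZVP, to within 1.3 kcal/mol eight times out of ten; in 43 of the 47 ranked pairs the lower member stays the same; single reaction energies are shifted at least twice as much, 5.5 kcal/mol against 0.7 kcal/mol in the median; the counts compare one setting with the other and give no verdict on either level.

In this pair the difference changes by 0.4 kcal/mol, within the rule's 1.3 kcal/mol; the trifluoromethyl member stays the lower member, at B3LYP-D3(BJ)/def2-SVP and at B3LYP-D3(BJ)/def2-TZVP.

How often such an estimate holds was counted on some computed cases of the class; for further cases it may hold less often.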